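Student: In `[H]/N=[C:6](C)/[C:4](C)=[C:2](/O)[O:7]C>>[H]/N=[C:6](\C)[O:7]C.C[C:4]#[C:2]O`, what happens on the way from the one molecule to the two fragments, and how high is the climb?

Let us start with what the drawing shows. The reactant `[H]/N=[C:6](C)/[C:4](C)=[C:2](/O)[O:7]C` has an imine carbon, C6, which carries a methyl group and the nitrogen with its hydrogen. C6 is joined to C4, which also bears a methyl group. C4 is double-bonded to C2, and C2 holds a hydroxyl group and the methoxy oxygen O7. To reach `[H]/N=[C:6](\C)[O:7]C` and `C[C:4]#[C:2]O`, C6-O7 forms, C4-C6 breaks and C2-O7 breaks. The atoms C6, C4, C2 and O7 make up the ring of four atoms at the transition state.

A forecaster who saw only the structures reasoned as follows. The forecaster judged that the fragments would be higher in energy than the starting molecule, so it expected a late transition state. The forecaster thought that overlap in a four-centre shift should be poor, so the barrier was expected to lie above those of ordinary pericyclic reactions. The forecaster pictured C6 as electrophilic and O7 as nucleophilic, so the C6-O7 bond should change before C4-C6 lets go. From that it expected a path in two stages, an oxygen transfer and then a carbon-carbon rupture.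

Now we walk along the path. Two conventions come beforehand: by bond order is meant the Wiberg bond order in the IAO basis, and what follows is electronic energy at B3LYP-D3(BJ)/def2-SVP in the gas phase wherever nothing else is named, with each barrier counted from the minimum at the reactant end of the path.

The place to look at on the way up is the oxygen, which sits between its old partner C2 and its new partner C6. In the calculation, at 51% of the stretch of the path in which the bonds change the electronic energy at B3LYP-D3(BJ)/def2-SVP in the gas phase is 70.9 kcal/mol above the minimum at the reactant end of the path, with C6-O7 at 1.79 Å (bond order 0.33), C4-C6 at 1.56 Å (0.88), C2-O7 at 1.71 Å (0.68).

Where is the top? The computed path has a 94.8 kcal/mol barrier in electronic energy above the minimum at the reactant end of the path at B3LYP-D3(BJ)/def2-SVP in the gas phase. A single-point energy on the same geometry yields a 95.9 kcal/mol barrier in electronic energy above the minimum at the reactant end of the path at ωB97M-V/def2-TZVP//B3LYP-D3(BJ)/def2-SVP in the gas phase. On the height of the climb, the blind forecast of 55.0 kcal/mol for the barrier in electronic energy above the minimum at the reactant end of the path at B3LYP-D3(BJ)/def2-SVP in the gas phase came out 39.8 kcal/mol too low. For its location, the transition state lies at 71% of the stretch of the path in which the bonds change, and the blind forecast that the transition state would be late holds: judged by how far the bond changes have come, the transition state is late.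

Do the two bonds to oxygen go their own ways? The bond orders say that along the path C2-O7 and C6-O7 change together. Regarding the carbon-carbon bond next to the new bond at oxygen, the blind forecast that C6-O7 would change before C4-C6 along the path has the numbers leaning in its favour: they put C6-O7 ahead, though not by enough on every measure for a firm call. The forecast that the path would run in two stages does not hold: the path runs in one stage.

What remains is the product end, where the thing to look at is the distance between C4 and C6 and what is left between C2 and O7. There, at 99% of the stretch of the path in which the bonds change the electronic energy at B3LYP-D3(BJ)/def2-SVP in the gas phase is 68.4 kcal/mol above the minimum at the reactant end of the path, with C6-O7 at 1.39 Å (bond order 0.98), C4-C6 at 2.22 Å (0.11), C2-O7 at 2.38 Å (0.02).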